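`C=CC[N:8]=[N+:6]=[N-:5].C[C:2]([N+](=O)[O-])=[CH2:3]`

When eight azides that differ only in the group on N8 each add to the same nitroalkene, what goes along with the height of the barrier?

What do the eight share? The allyl member can open the account: `C=CC[N:8]=[N+:6]=[N-:5].C[C:2]([N+](=O)[O-])=[CH2:3]>>C=CC[N:8]1[N:6]=[N:5][C@:2](C)([N+](=O)[O-])[CH2:3]1`. The azide chain N8, N6, N5 meets the alkene `[CH2:3]=[C:2](C)[N+](=O)[O-]`, whose C2 carries a methyl group and a nitro group and whose C3 is a methylene end. Two bonds form, N8-C3 and N5-C2, and no bond breaks. C3-C2 and N8-N6 each drop to a single bond. As drawn, the product `C=CC[N:8]1[CH2:3][C@@:2](C)([N+](=O)[O-])[N:5]=[N:6]1` holds a ring of five atoms: N8, N6, N5, C2 and C3. Every member joins N8 to the methylene end and N5 to the carbon with the nitro group.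

What differs from member to member? Only the group on N8. That group stands directly on an atom that gains a new bond, two bonds along the chain from N5. In four members the atom bound to N8 is a saturated carbon: the methyl azide `C[N:8]=[N+:6]=[N-:5]`, the ethyl azide `CC[N:8]=[N+:6]=[N-:5]`, the isopropyl azide `CC(C)[N:8]=[N+:6]=[N-:5]` and the allyl azide `C=CC[N:8]=[N+:6]=[N-:5]`, whose double bond begins at the next carbon along. In the vinyl azide `C=C[N:8]=[N+:6]=[N-:5]` the double bond starts at the very carbon on N8. Three members bear a six-membered carbon ring through one of its ring atoms: 4-chlorophenyl `[N-:5]=[N+:6]=[N:8]c1ccc(Cl)cc1`, with chlorine opposite N8; 4-cyanophenyl `N#Cc1ccc([N:8]=[N+:6]=[N-:5])cc1`, with the cyano group opposite N8; and pentafluorophenyl `[N-:5]=[N+:6]=[N:8]c1c(F)c(F)c(F)c(F)c1F`, with fluorine on all five other ring carbons. That makes three sets as drawn: a saturated carbon, a vinyl carbon or a ring carbon on N8.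

How high is the barrier in each case? Heights need a common footing: the level is ωB97M-V/def2-TZVP//B3LYP-D3(BJ)/def2-SVP in the gas phase and the energies are given in electronic energy, unless something else is named; a barrier is counted from the separated molecules. Setting a saturated group beside a ring-bearing one, the barrier in electronic energy above the separated molecules at ωB97M-V/def2-TZVP//B3LYP-D3(BJ)/def2-SVP in the gas phase for the 4-chlorophenyl member, 16.6 kcal/mol, is higher than that for the allyl member, 15.5 kcal/mol. Another ring-bearing azide comes with a barrier for the pentafluorophenyl member of 16.1 kcal/mol in electronic energy above the separated molecules at ωB97M-V/def2-TZVP//B3LYP-D3(BJ)/def2-SVP in the gas phase. Two saturated groups stand side by side next: the barrier in electronic energy above the separated molecules at ωB97M-V/def2-TZVP//B3LYP-D3(BJ)/def2-SVP in the gas phase for the isopropyl member, 14.7 kcal/mol, and that for the methyl member, 15.2 kcal/mol, are about the same. The ethyl azide has a barrier for the ethyl member of 14.5 kcal/mol in electronic energy above the separated molecules at ωB97M-V/def2-TZVP//B3LYP-D3(BJ)/def2-SVP in the gas phase. For the vinyl group and the third ring-bearing azide, the highest barriers in electronic energy above the separated molecules at ωB97M-V/def2-TZVP//B3LYP-D3(BJ)/def2-SVP in the gas phase in the series are about the same: 18.0 kcal/mol for the vinyl member and 17.9 kcal/mol for the 4-cyanophenyl member. The eight values span a range of 3.5 kcal/mol between the lowest and the highest value of the barrier in electronic energy above the separated molecules at ωB97M-V/def2-TZVP//B3LYP-D3(BJ)/def2-SVP in the gas phase in the series. The same structures carry a second set of energies, in which the eight span a range of 4.1 kcal/mol between the lowest and the highest value of the barrier in electronic energy above the separated molecules at B3LYP-D3(BJ)/def2-SVP in the gas phase in the series.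

What does each addition amount to as a whole, from the separate azide and alkene to the closed ring? The allyl azide comes to a reaction energy of -31.1 kcal/mol in electronic energy between the separate, relaxed molecules of the two sides at ωB97M-V/def2-TZVP//B3LYP-D3(BJ)/def2-SVP in the gas phase for the allyl member. With the 4-chlorophenyl group the calculation has a reaction energy of -29.6 kcal/mol in electronic energy between the separate, relaxed molecules of the two sides at ωB97M-V/def2-TZVP//B3LYP-D3(BJ)/def2-SVP in the gas phase for the 4-chlorophenyl member. The pentafluorophenyl ring brings a reaction energy of -28.5 kcal/mol in electronic energy between the separate, relaxed molecules of the two sides at ωB97M-V/def2-TZVP//B3LYP-D3(BJ)/def2-SVP in the gas phase for the pentafluorophenyl member. Next stands the isopropyl azide, with a reaction energy of -30.3 kcal/mol in electronic energy between the separate, relaxed molecules of the two sides at ωB97M-V/def2-TZVP//B3LYP-D3(BJ)/def2-SVP in the gas phase for the isopropyl member. The methyl azide shows a reaction energy of -30.8 kcal/mol in electronic energy between the separate, relaxed molecules of the two sides at ωB97M-V/def2-TZVP//B3LYP-D3(BJ)/def2-SVP in the gas phase for the methyl member. For the 4-cyanophenyl group there is a reaction energy of -29.7 kcal/mol in electronic energy between the separate, relaxed molecules of the two sides at ωB97M-V/def2-TZVP//B3LYP-D3(BJ)/def2-SVP in the gas phase for the 4-cyanophenyl member. The ethyl azide gives a reaction energy of -30.8 kcal/mol in electronic energy between the separate, relaxed molecules of the two sides at ωB97M-V/def2-TZVP//B3LYP-D3(BJ)/def2-SVP in the gas phase for the ethyl member. The vinyl azide closes its ring with a reaction energy of -32.0 kcal/mol in electronic energy between the separate, relaxed molecules of the two sides at ωB97M-V/def2-TZVP//B3LYP-D3(BJ)/def2-SVP in the gas phase for the vinyl member. Does the reaction energy go along with the barrier here? Among the eight members, in eight of the fourteen pairs that differ in both, the lower barrier in electronic energy above the separated molecules at ωB97M-V/def2-TZVP//B3LYP-D3(BJ)/def2-SVP in the gas phase goes with the lower reaction energy between the separate, relaxed molecules of the two sides, in the other six with the higher: the two do not go one way together; in four further pairs the barrier differs though the reaction energy does not.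

The next place to look is the saddle point. For charges and bond orders at that point, the charges are IAO charges and the bond orders are of Wiberg's kind, in the IAO basis, at B3LYP-D3(BJ)/def2-SVP. The transition state is early in all eight members.

How far have the two new bonds come there? Take the methyl azide: N8-C3 has covered 41% of the way to its product bond order at the transition state of the methyl member, and N5-C2 has covered 28% of the way to its product bond order. For the vinyl group, N8-C3 has covered 39% of the way to its product bond order at the transition state of the vinyl member, and N5-C2 has covered 30% of the way to its product bond order. With the pentafluorophenyl ring, N8-C3 has covered 39% of the way to its product bond order at the transition state of the pentafluorophenyl member, and N5-C2 has covered 32% of the way to its product bond order.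

What charge do N5 and C2 carry at that point? The methyl azide has -0.14 e on N5 at the transition state of the methyl member and 0.02 e on C2. The pentafluorophenyl azide has -0.12 e on N5 at the transition state of the pentafluorophenyl member and 0.04 e on C2.

What do the distances of the new bonds look like across all eight? For the methyl azide, the optimised structure holds 2.03 Å for N8-C3 and 2.27 Å for N5-C2 at the transition state of the methyl member. The ethyl azide has 2.02 Å for N8-C3 and 2.27 Å for N5-C2 at the transition state of the ethyl member. The isopropyl azide gives 2.02 Å for N8-C3 and 2.26 Å for N5-C2 at the transition state of the isopropyl member. The allyl azide brings 2.04 Å for N8-C3 and 2.27 Å for N5-C2 at the transition state of the allyl member. The vinyl azide comes with 2.06 Å for N8-C3 and 2.23 Å for N5-C2 at the transition state of the vinyl member. Of the ring-bearing azides, the calculation has 2.04 Å for N8-C3 and 2.19 Å for N5-C2 at the transition state of the 4-chlorophenyl member, 2.07 Å for N8-C3 and 2.20 Å for N5-C2 at the transition state of the 4-cyanophenyl member and 2.06 Å for N8-C3 and 2.19 Å for N5-C2 at the transition state of the pentafluorophenyl member. And the N5-C2 distance at the transition state: does it go along with the barrier? Among the eight members, in thirteen of the fifteen pairs that differ in both, the lower barrier in electronic energy above the separated molecules at ωB97M-V/def2-TZVP//B3LYP-D3(BJ)/def2-SVP in the gas phase goes with the longer N5-C2 distance at the transition state, in the other two with the shorter; in three further pairs the barrier differs though that distance does not.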